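`CO[C:7]1=[N:6][C@H:1](C2OCCO2)[CH2:8]1`

Take C8-C1, C8-C7, N6-C1 and C7-N6: those are the bonds you have to make and break in this reaction, `CO[C:7]1=[N:6][C@H:1](C2OCCO2)[CH2:8]1>>CO[C:7](/[N:6]=[CH:1]/C1OCCO1)=[CH2:8]`. As drawn, from left to right, this step is a four-electron ring opening of a 1-azetine.

What are you looking at on the left? The reactant, `CO[C:7]1=[N:6][C@H:1](C2OCCO2)[CH2:8]1`, has a four-membered ring of C7, N6, C1 and C8. Go round it with me. C7 carries a methoxy group through its oxygen and is joined to N6 by a double bond. N6 is joined to C1 by a single bond. C1 is the stereocentre of the molecule: it bears one hydrogen and a dioxolane ring, attached through the ring carbon that stands between the two ring oxygens. C8 is a methylene group, bonded to both C1 and C7.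

What happens to the four bonds on your list? C8-C1 breaks, and it is the one bond lost outright. No bond forms between atoms that were apart in the reactant. C8-C7 rises to a double bond. N6-C1 rises to a double bond. C7-N6 drops to a single bond.

What is new on the right, in `[CH2:8]=[C:7](/[N:6]=[CH:1]/C1OCCO1)OC`? An open chain stands where the four-membered ring was, with two double bonds linked through N6. C8 is now a methylene end, and C1 is no longer a stereocentre. The double bond at C1 is drawn trans. And the methoxy group and the dioxolane ring? Neither has a bond on your list.

Both barriers are electronic energies in the gas phase, counted from the reactant at its lowest located minimum, on geometries from B3LYP-D3(BJ)/def2-SVP. 38.1 kcal/mol at B3LYP-D3(BJ)/def2-SVP, 36.0 kcal/mol at B3LYP-D3(BJ)/def2-TZVP: this step's barrier moves by -2.1 kcal/mol between the two. For that change the class's median is -1.3 kcal/mol over 328 steps computed alike; eight of ten lie between -1.7 kcal/mol and -0.7 kcal/mol; this step lies under the lower end of that span. What to allow for on a next step of this class computed alike: 0.6 kcal/mol around the barrier at B3LYP-D3(BJ)/def2-SVP with the class's median added, as in eight of ten or more of these steps. On this step itself 38.1 kcal/mol with the median added gives 36.8 kcal/mol, 0.8 kcal/mol from the 36.0 kcal/mol at B3LYP-D3(BJ)/def2-TZVP: outside that allowance.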